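What sits at the reacting atoms, before anything moves? The step as drawn is `COC(=O)[c:6]1c(=O)o[cH:1][cH:2][cH:4]1.C=CC[CH:7]=[CH2:5]>>C=CC[C@@H:7]1[C@@H:1]2OC(=O)[C@@:6](C(=O)OC)([CH:4]=[CH:2]2)[CH2:5]1`. In the ring, C6 bears the ester group and is bonded to the ring carbonyl carbon, while C1 is bonded to the ring oxygen. On the open-chain partner, C5 is a methylene end and C7 carries an allyl group, whose own double bond stays as drawn. Which bonds have to change? The new bonds are C6-C5 and C1-C7; C5-C7, C1-C2 and C4-C6 drop to single bonds, and C4-C2 rises to a double bond. The step drawn here, read from left to right, is a Diels-Alder reaction of a 2-pyrone with an alkene.

What can the structures alone say about the cost? The forecaster reasoned that the ring carbonyl and the ester group withdrew density from the diene. It judged the alkyl group on C7 to be weakly donating. The forecaster concluded that the electronic match would be mediocre. Giving up the ring delocalization should add to the cost of reaching the transition state. That should put the barrier on the high side. And the energy of the whole step? Two pi bonds becoming two sigma bonds should pay strongly. The lost delocalization and the bridged bicyclic lactone should take back a good portion of that. The forecaster expected a moderately exothermic step.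

Claims like these need numbers, and numbers need a convention. What follows is electronic energy at ωB97M-V/def2-TZVP on geometries from B3LYP-D3(BJ)/def2-SVP in the gas phase wherever nothing else is named, with each barrier counted from the separated molecules. How high is the saddle point, then? The calculation finds a barrier in electronic energy above the separated molecules at ωB97M-V/def2-TZVP//B3LYP-D3(BJ)/def2-SVP in the gas phase that comes to 19.8 kcal/mol. The blind forecast of 27.0 kcal/mol for the barrier in electronic energy above the separated molecules at ωB97M-V/def2-TZVP//B3LYP-D3(BJ)/def2-SVP in the gas phase was 7.2 kcal/mol too high.

Does that figure depend on the method chosen? With the saddle point and the minima on both sides kept as optimised at B3LYP-D3(BJ)/def2-SVP, the barrier in electronic energy above the separated molecules in the gas phase comes to 15.4 kcal/mol at B3LYP-D3(BJ)/def2-SVP, 19.7 kcal/mol at M06-2X/def2-TZVP, 18.3 kcal/mol at ωB97X-D/def2-SVP and 19.8 kcal/mol at ωB97M-V/def2-TZVP. How far does each move from the geometry's own level? Taking them in turn, in electronic energy in the gas phase, the change from B3LYP-D3(BJ)/def2-SVP to M06-2X/def2-TZVP//B3LYP-D3(BJ)/def2-SVP raises the barrier, counted from the separated molecules, by 4.3 kcal/mol. Likewise, in electronic energy in the gas phase, the change from B3LYP-D3(BJ)/def2-SVP to ωB97X-D/def2-SVP//B3LYP-D3(BJ)/def2-SVP raises the barrier, counted from the separated molecules, by 3.0 kcal/mol.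

Does a surrounding medium matter? Going from the gas phase to a conductor-like polarizable continuum model of acetonitrile at B3LYP-D3(BJ)/def2-SVP, in electronic energy, moves the barrier, counted from the separated molecules, by 0.3 kcal/mol, which counts as about the same, and going from the gas phase to the SMD (solvation model based on density) continuum model of acetonitrile at B3LYP-D3(BJ)/def2-SVP, in electronic energy, moves the barrier, counted from the separated molecules, by 0.2 kcal/mol, which counts as about the same. Then going from the gas phase to a conductor-like polarizable continuum model of toluene at B3LYP-D3(BJ)/def2-SVP, in electronic energy, moves the barrier, counted from the separated molecules, by 0.2 kcal/mol, which counts as about the same, and going from the gas phase to the SMD (solvation model based on density) continuum model of toluene at B3LYP-D3(BJ)/def2-SVP, in electronic energy, moves the barrier, counted from the separated molecules, by 0.3 kcal/mol, which counts as about the same.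

One question remains: where does the step lead? The path shows a reaction energy of -21.2 kcal/mol in electronic energy between the minima at the two ends of the path at B3LYP-D3(BJ)/def2-SVP in the gas phase. The step has a reaction energy of -28.3 kcal/mol in electronic energy between the minima at the two ends of the path at ωB97M-V/def2-TZVP//B3LYP-D3(BJ)/def2-SVP in the gas phase. The calculation adds a reaction energy of -33.2 kcal/mol in electronic energy between the separate, relaxed molecules of the two sides at ωB97M-V/def2-TZVP//B3LYP-D3(BJ)/def2-SVP in the gas phase. The blind forecast of -22.0 kcal/mol for the reaction energy in electronic energy between the separate, relaxed molecules of the two sides at ωB97M-V/def2-TZVP//B3LYP-D3(BJ)/def2-SVP in the gas phase was 11.2 kcal/mol too high.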